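I read a calculation the way I read a scheme: structures go on the page, then numbers.

At the reactant end of the path the page shows two separate molecules, and the reaction as drawn is `[CH:8]#[N+:5][O-:6].CS(=O)(=O)/[N:2]=[CH:9]/C>>CS(=O)(=O)[N:2]1[CH:8]=[N:5][O:6][C@@H:9]1C`. The smaller molecule is a chain of three heavy atoms. C8 carries one hydrogen and a triple bond to N5, N5 bears the formal positive charge, and O6 at the other end of the chain bears the formal negative charge. The second molecule is the imine. N2 carries a methylsulfonyl group and a double bond to C9, and C9 carries a methyl group and a hydrogen.

The step drawn here, read from left to right, is a 1,3-dipolar cycloaddition of a nitrile oxide to an imine.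

Reading across the arrow, two bonds form: C8-N2 and O6-C9. Each end of the chain finds a new partner: the carbon end goes to the imine nitrogen and the oxygen end goes to the imine carbon. N2-C9 drops to a single bond. C8-N5 is drawn triple on the left and double on the right. The formal charges on N5 and O6 are gone from the drawn product. The product is one ring of five atoms, which run N2, C8, N5, O6, C9 round the ring. N2 keeps its methylsulfonyl group, and the two sulfur-oxygen double bonds are drawn alike on both sides. C9 carries four different groups in the product, and the drawing fixes its configuration. Nothing leaves: every atom on the left is found again on the right.

The level is B3LYP-D3(BJ)/def2-SVP in the gas phase and the energies are given in electronic energy, unless something else is named; a barrier is counted from the complex of the two partners. Bond orders are Wiberg bond orders in the IAO basis. The pairs to watch are C8 with N2 and O6 with C9: at 2% of the stretch of the path in which the bonds change the electronic energy at B3LYP-D3(BJ)/def2-SVP in the gas phase is 9.2 kcal/mol above the complex of the two partners, with C8-N2 at 2.59 Å (bond order 0.04), O6-C9 at 2.48 Å (0.07).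

Where does the transition state lie on this stretch? The transition state comes at 40% of the stretch of the path in which the bonds change. Judged by how far the bond changes have come, the transition state is early. The path runs in one stage.

How high is the pass that anyone running this step has to get over? The calculation gives a barrier of 18.6 kcal/mol in electronic energy above the complex of the two partners at B3LYP-D3(BJ)/def2-SVP in the gas phase. Beside it stands a barrier of 19.4 kcal/mol in electronic energy above the complex of the two partners at ωB97M-V/def2-TZVP//B3LYP-D3(BJ)/def2-SVP in the gas phase.

Back at the ring atoms, I look again at C8 with N2 and O6 with C9: at 75% of the stretch of the path in which the bonds change the electronic energy at B3LYP-D3(BJ)/def2-SVP in the gas phase is 2.4 kcal/mol below the complex of the two partners, with C8-N2 at 1.60 Å (bond order 0.87), O6-C9 at 1.85 Å (0.64). At 75% of that stretch the path is not yet at its end: the energy there lies 24.2 kcal/mol above the minimum at the product end of the path. The whole step has a reaction energy of -26.6 kcal/mol in electronic energy between the minima at the two ends of the path at B3LYP-D3(BJ)/def2-SVP in the gas phase.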